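Start with the bonds that change in `C[C:8](C)([C:3]#[CH:2])[O:9][S@:7](=O)C1OCCO1>>C[C:8](C)=[C:3]=[CH:2][S:7](=O)(C1OCCO1)=[O:9]`: C2-S7 has to form and C8-O9 has to break. As drawn, from left to right, this step is a [2,3] rearrangement of a propargyl sulfinate to an allenyl sulfone. Read the left side with me. C8 carries two methyl groups, C3 and O9, and O9 links C8 to S7. C2 is the end of the triple bond. What else changes in the drawing? C3-C8 rises to a double bond, O9-S7 rises to a double bond, and C2-C3, drawn triple on the left, is drawn double on the right. At the saddle point the reacting atoms form a ring of five atoms: C2, C3, C8, O9 and S7.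

The saddle point and the minima on both sides were optimised at B3LYP-D3(BJ)/def2-SVP, and every other level in this case is a single point on those structures. So you have three questions. How high is the barrier? What is the reaction energy? How far do these numbers differ from level to level?

Let us put a number on the climb. What follows is electronic energy at B3LYP-D3(BJ)/def2-SVP in the gas phase, with each barrier counted from the reactant at its lowest located minimum, wherever nothing else is named. From the reactant to the saddle point, the calculation finds a 28.6 kcal/mol barrier above the reactant at its lowest located minimum, in electronic energy at B3LYP-D3(BJ)/def2-SVP in the gas phase. Across the whole step you have a reaction energy that comes to -2.7 kcal/mol between the reactant and the product, each at its lowest located minimum, in electronic energy at B3LYP-D3(BJ)/def2-SVP in the gas phase.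

Now keep the functional and change the basis set: the next level is B3LYP-D3(BJ)/6-31G(d). What comes out? Here the step has a 25.7 kcal/mol barrier above the reactant at its lowest located minimum, in electronic energy at B3LYP-D3(BJ)/6-31G(d)//B3LYP-D3(BJ)/def2-SVP in the gas phase. Its two ends are separated by a reaction energy that comes to -8.7 kcal/mol between the reactant and the product, each at its lowest located minimum, in electronic energy at B3LYP-D3(BJ)/6-31G(d)//B3LYP-D3(BJ)/def2-SVP in the gas phase. Set against B3LYP-D3(BJ)/def2-SVP, B3LYP-D3(BJ)/6-31G(d)//B3LYP-D3(BJ)/def2-SVP lowers the barrier, counted from the reactant at its lowest located minimum, by 2.9 kcal/mol; both barriers are in electronic energy in the gas phase.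

Take another functional, in PBE0-D3(BJ)/def2-TZVP. This single point yields a 23.2 kcal/mol barrier above the reactant at its lowest located minimum, in electronic energy at PBE0-D3(BJ)/def2-TZVP//B3LYP-D3(BJ)/def2-SVP in the gas phase. For the two ends you read a reaction energy that comes to -20.3 kcal/mol between the reactant and the product, each at its lowest located minimum, in electronic energy at PBE0-D3(BJ)/def2-TZVP//B3LYP-D3(BJ)/def2-SVP in the gas phase. Set against B3LYP-D3(BJ)/def2-SVP, PBE0-D3(BJ)/def2-TZVP//B3LYP-D3(BJ)/def2-SVP lowers the barrier, counted from the reactant at its lowest located minimum, by 5.4 kcal/mol; both barriers are in electronic energy in the gas phase.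

The next two levels share a functional and differ in basis set. Begin with M06-2X/6-311+G(d,p). On the same structures the step has a 35.6 kcal/mol barrier above the reactant at its lowest located minimum, in electronic energy at M06-2X/6-311+G(d,p)//B3LYP-D3(BJ)/def2-SVP in the gas phase. Its two ends stand apart by a reaction energy that comes to 0.4 kcal/mol between the reactant and the product, each at its lowest located minimum, in electronic energy at M06-2X/6-311+G(d,p)//B3LYP-D3(BJ)/def2-SVP in the gas phase. Set against B3LYP-D3(BJ)/def2-SVP, M06-2X/6-311+G(d,p)//B3LYP-D3(BJ)/def2-SVP raises the barrier, counted from the reactant at its lowest located minimum, by 7.0 kcal/mol; both barriers are in electronic energy in the gas phase.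

And with the other basis set, M06-2X/def2-TZVP? You get a 31.8 kcal/mol barrier above the reactant at its lowest located minimum, in electronic energy at M06-2X/def2-TZVP//B3LYP-D3(BJ)/def2-SVP in the gas phase. Over the whole step there is a reaction energy that comes to -11.0 kcal/mol between the reactant and the product, each at its lowest located minimum, in electronic energy at M06-2X/def2-TZVP//B3LYP-D3(BJ)/def2-SVP in the gas phase. Set against B3LYP-D3(BJ)/def2-SVP, M06-2X/def2-TZVP//B3LYP-D3(BJ)/def2-SVP raises the barrier, counted from the reactant at its lowest located minimum, by 3.2 kcal/mol; both barriers are in electronic energy in the gas phase.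

One functional remains, in ωB97X-D/6-311+G(d,p). Its single point yields a 32.7 kcal/mol barrier above the reactant at its lowest located minimum, in electronic energy at ωB97X-D/6-311+G(d,p)//B3LYP-D3(BJ)/def2-SVP in the gas phase. The two ends of the step are separated by a reaction energy that comes to -5.5 kcal/mol between the reactant and the product, each at its lowest located minimum, in electronic energy at ωB97X-D/6-311+G(d,p)//B3LYP-D3(BJ)/def2-SVP in the gas phase. Set against B3LYP-D3(BJ)/def2-SVP, ωB97X-D/6-311+G(d,p)//B3LYP-D3(BJ)/def2-SVP raises the barrier, counted from the reactant at its lowest located minimum, by 4.1 kcal/mol; both barriers are in electronic energy in the gas phase.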